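What is the barrier of this loss of dinitrogen, and what do I allow for on a next step of its class?

Let us begin with what the drawing gives us. In the reactant `FC(F)(F)[C:1]1=[C:4](c2ccccn2)[CH2:5][N:8]=[N:3][CH2:6]1`, the trifluoromethyl group sits on C1 and a pyridine ring sits on C4, joined through the ring carbon next to the pyridine nitrogen. C1 and C4 are the two carbons of the ring's carbon-carbon double bond, and neither carries a hydrogen. Next to them stand two methylene groups, C6 on C1 and C5 on C4. Each of these methylene carbons is bonded to one nitrogen, C5 to N8 and C6 to N3, and the two nitrogens are joined to each other by a double bond. The ring as drawn has six members, four carbons and two nitrogens. The whole step as drawn is `FC(F)(F)[C:1]1=[C:4](c2ccccn2)[CH2:5][N:8]=[N:3][CH2:6]1>>FC(F)(F)[C:1]([C:4](c1ccccn1)=[CH2:5])=[CH2:6].[N:8]#[N:3]`. As drawn, from left to right, this step is a retro-Diels-Alder loss of dinitrogen from a 3,6-dihydropyridazine to a diene.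

Now take the bonds one pair of atoms at a time. Two bonds break, C5-N8 and C6-N3, and these are the ring's two carbon-nitrogen bonds. The ring opens and N3 and N8 leave as one molecule, `[N:8]#[N:3]`: N3-N8, a double bond in the ring, becomes a triple bond, and the two nitrogens bear nothing else. On the carbon side, C5-C4 rises to a double bond, C1-C6 rises to a double bond, and C4-C1 drops to a single bond. The pyridine ring and the trifluoromethyl group each stay on their carbon, and no bond within either changes. What is new in the open-chain product `C=C(C(=C)C(F)(F)F)c1ccccn1` is a pair of carbon-carbon double bonds, each ending in a methylene group.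

Both barriers are electronic energies in the gas phase, counted from the reactant at its lowest located minimum, on geometries from B3LYP-D3(BJ)/def2-SVP. This step's barrier reads 13.0 kcal/mol at B3LYP-D3(BJ)/def2-SVP and 10.6 kcal/mol at B3LYP-D3(BJ)/def2-TZVP, a move by -2.4 kcal/mol. The 326 steps of its class computed alike show -1.7 kcal/mol in the median for that change, eight of ten between -2.0 kcal/mol and -1.2 kcal/mol: this step lies under the lower end of that span. A next step of this class computed alike: its barrier at B3LYP-D3(BJ)/def2-SVP plus the class's median, give or take 0.5 kcal/mol, is what to expect at B3LYP-D3(BJ)/def2-TZVP: it held in eight of ten or more of these steps. Held against this step: the sum, 11.3 kcal/mol, lies 0.7 kcal/mol from the barrier at B3LYP-D3(BJ)/def2-TZVP, 10.6 kcal/mol: outside the allowance.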